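As drawn, `FC(F)(F)[C:6]#[N+:8][O-:4]` carries a trifluoromethyl group on C6, which is triply bonded to N8, and N8 bears the formally negative O4. Its partner `CC[C:2]#[C:9]C(=O)OC` is an alkyne with an ethyl group on C2 and a methyl ester group on C9. In the product `CC[c:2]1[o:4][n:8][c:6](C(F)(F)F)[c:9]1C(=O)OC` these five atoms make up one ring. C6-C9 forms and O4-C2 forms, and the reacting atoms form a ring of five atoms at the transition state. How high is this saddle point, and against which starting point and in which kind of energy is its height to be quoted?

For what comes next, energies are given in electronic energy at ωB97M-V/def2-TZVP//B3LYP-D3(BJ)/def2-SVP in the gas phase, unless something else is named, and a barrier is counted from the separated molecules. On this convention the computed climb is a barrier of 10.9 kcal/mol in electronic energy above the separated molecules at ωB97M-V/def2-TZVP//B3LYP-D3(BJ)/def2-SVP in the gas phase.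

The kind of energy is varied next. With the vibrational ground level included, going from electronic energy to electronic energy with zero-point energy at B3LYP-D3(BJ)/def2-SVP in the gas phase moves the barrier, counted from the separated molecules, by 0.4 kcal/mol, which counts as about the same. One step on, going from electronic energy to enthalpy at B3LYP-D3(BJ)/def2-SVP in the gas phase moves the barrier, counted from the separated molecules, by 0.1 kcal/mol, which counts as about the same. The free energy is a different matter: going from electronic energy to free energy (harmonic, 1 atm) at B3LYP-D3(BJ)/def2-SVP in the gas phase raises the barrier, counted from the separated molecules, by 15.3 kcal/mol. The refined single-point energies then give a barrier of 26.1 kcal/mol in free energy (harmonic, 1 atm) above the separated molecules at ωB97M-V/def2-TZVP//B3LYP-D3(BJ)/def2-SVP in the gas phase. What does the treatment of the low modes do to this figure? The calculation finds a barrier of 25.9 kcal/mol in free energy (low modes after Grimme, 1 atm) above the separated molecules at ωB97M-V/def2-TZVP//B3LYP-D3(BJ)/def2-SVP in the gas phase. There remains the standard state, which for a free energy of dissolved species is the reference concentration of one mole per litre assigned to every species, in place of the reference pressure of an ideal gas. Quoted on that reference, the same saddle point has a barrier of 24.0 kcal/mol in free energy (low modes after Grimme, 1 M) above the separated molecules at ωB97M-V/def2-TZVP//B3LYP-D3(BJ)/def2-SVP in the gas phase.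

From where is the barrier counted? The two molecules form a complex on their way to the saddle point, and this complex is a second starting point. In the calculation, counted from the complex of the two partners the barrier in electronic energy at B3LYP-D3(BJ)/def2-SVP in the gas phase is 8.5 kcal/mol higher than counted from the separated molecules. One caution: in a basis of this size each partner borrows the other's basis functions once the two are close, which lowers the complex and the transition state by a few kcal/mol against the separated molecules (basis-set superposition). With the refined energies the saddle point shows a barrier of 16.7 kcal/mol in electronic energy above the complex of the two partners at ωB97M-V/def2-TZVP//B3LYP-D3(BJ)/def2-SVP in the gas phase. Beside it stands a barrier of 18.0 kcal/mol in free energy (low modes after Grimme, 1 atm) above the complex of the two partners at ωB97M-V/def2-TZVP//B3LYP-D3(BJ)/def2-SVP in the gas phase.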